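Look at the two molecules with me, starting with what is drawn. One partner is `[O:4]=[CH2:6]`, a carbonyl group whose carbon C6 carries nothing but hydrogens. The other is `O=C[CH2:3][CH3:1]`: here C3 sits next to an aldehyde group and bears H3, and its neighbour C1 is the methyl end of the chain and bears H1. On the product side you find `[CH3:6][OH:4]` and `O=C[CH:3]=[CH2:1]`.

Which bonds have to change? Read them off the labels. H3 leaves C3 and ends up on O4, so H3-C3 breaks and O4-H3 forms. H1 leaves C1 and ends up on C6, so H1-C1 breaks and C6-H1 forms. Between the two carbons that give up a hydrogen, C3-C1 rises to a double bond, and in the other partner C6-O4 drops to a single bond. Count the atoms involved: C1, H1, C6, O4, H3, C3. The reacting atoms form a ring of six atoms at the transition state.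

That leaves you with open questions. Where on the path does the transition state lie? How high is it? How far has each of the two hydrogens travelled when the top is reached? Does the path have one stage or several?

Two conventions, then we walk. For everything on how far a bond has come, by bond order is meant the Wiberg bond order in the IAO basis. For the heights, energies are given in electronic energy at B3LYP-D3(BJ)/def2-SVP in the gas phase, unless something else is named, and a barrier is counted from the complex of the two partners.

Start inside the climb and look at both hydrogens, each between its old carbon and its new atom: 49% into the stretch of the path in which the bonds change, the electronic energy at B3LYP-D3(BJ)/def2-SVP in the gas phase stands at 33.2 kcal/mol above the complex of the two partners; C6-H1 is 1.52 Å long (bond order 0.24), O4-H3 is 1.35 Å long (0.27), H1-C1 is 1.19 Å long (0.72), H3-C3 is 1.23 Å long (0.60).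

Where is the top? The transition state comes at 58% of the stretch of the path in which the bonds change. By another yardstick, judged by how far the bond changes have come, the transition state is central. And how high is it? At the geometry's own level you have a 39.3 kcal/mol barrier in electronic energy above the complex of the two partners at B3LYP-D3(BJ)/def2-SVP in the gas phase. Right beside it stands a 46.7 kcal/mol barrier in electronic energy above the complex of the two partners at ωB97M-V/def2-TZVP//B3LYP-D3(BJ)/def2-SVP in the gas phase.

Now compare the two transfers at that top. Take the two breaking bonds: H3-C3 is further along than H1-C1 at the transition state. Take the two forming bonds: at the transition state, C6-H1 is less advanced than O4-H3. What about the hydrogen H1 by itself, seen from either side? Here at the transition state, H1-C1 and C6-H1 are about equally far along.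

Is there a pause anywhere between the two transfers? On this, the path runs in one stage.

Finally go to the product end and check where H3 and H1 now stand, and what is left of their old bonds to carbon: 97% into the stretch of the path in which the bonds change, the electronic energy at B3LYP-D3(BJ)/def2-SVP in the gas phase stands at 20.8 kcal/mol above the complex of the two partners; C6-H1 is 1.12 Å long (bond order 0.88), O4-H3 is 0.97 Å long (0.79), H1-C1 is 1.81 Å long (0.08), H3-C3 is 1.79 Å long (0.07).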